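The alkyne `Fc1ccc([C:5]#[CH:6])cc1` has a triple bond between C5 and C6. C5 bears the ring, with fluorine para to the alkyne, and C6 is the terminal carbon with its own hydrogen. The borane `C[BH:3]C` has two methyl groups on B3, and H3 is the third substituent on that boron. Neither methyl group is drawn as taking part in the change. The step as a whole is drawn as `Fc1ccc([C:5]#[CH:6])cc1.C[BH:3]C>>C[B:3](C)/[CH:6]=[CH:5]/c1ccc(F)cc1`. As drawn, from left to right, this step is a hydroboration of an alkyne by a free monomeric borane, boron and hydrogen adding to one side over four centres. Two bonds form, C6-B3 and C5-H3, and one breaks, B3-H3. H3 is the one atom drawn as moving between the partners, and it ends on C5 while B3 ends on C6.

From these structures the forecaster reasoned that electron-poor boron would first coordinate to the pi system of the alkyne. The forecaster expected the C6-B3 interaction to be established before the B3-H3 bond began to stretch, with the hydride shift lagging behind. It reasoned that the step would be strongly exothermic, so the transition state should be early. The forecaster thought the coupling of boron-carbon formation and hydrogen transfer would give one smooth stage through one transition state, with no intermediate or shoulder. The forecaster reasoned that the two small methyl groups and the open terminal carbon would ease the climb from the pi complex.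

The calculation can now be followed from the reactant end of the path. Barriers are counted from the complex of the two partners; unless something else is named they are given in electronic energy, in the gas phase, at B3LYP-D3(BJ)/def2-SVP. The bond orders are of Wiberg's kind, in the IAO basis.

Where does the transition state lie? The transition state lies at 26% of the stretch of the path in which the bonds change. Turning to C6, B3 and H3, at 25% of the stretch of the path in which the bonds change the electronic energy at B3LYP-D3(BJ)/def2-SVP in the gas phase is 6.2 kcal/mol above the complex of the two partners, with C6-B3 at 1.83 Å (bond order 0.48), C5-H3 at 2.00 Å (0.07), B3-H3 at 1.23 Å (0.82).

In the calculation, the climb to the transition state comes out as a barrier of 6.9 kcal/mol in electronic energy above the complex of the two partners at ωB97M-V/def2-TZVP//B3LYP-D3(BJ)/def2-SVP in the gas phase. The path's own profile has a barrier of 6.2 kcal/mol in electronic energy above the complex of the two partners at B3LYP-D3(BJ)/def2-SVP in the gas phase. The blind forecast of 9.0 kcal/mol for the barrier in electronic energy above the complex of the two partners at B3LYP-D3(BJ)/def2-SVP in the gas phase lies 2.8 kcal/mol over the calculated value.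

Do the bonds change together or one after the other? C6-B3 reaches half of its change at 29% of the stretch of the path in which the bonds change, B3-H3 reaches half of its change at 39% of that stretch, and C5-H3 reaches half of its change at 40% of that stretch. C6-B3 is further along than B3-H3 at the transition state, and at the transition state, C6-B3 is further along than C5-H3. The blind forecast that C6-B3 would change before B3-H3 along the path has the numbers leaning in its favour: they put C6-B3 ahead, though not by enough on every measure for a firm call.

As for the place of the saddle point on the way, the blind forecast that the transition state would be early holds: judged by how far the bond changes have come at the transition state, 23% on average (under 40% early, over 60% late), the transition state is early; the per cent of the stretch says where it lies on the way, which is another measure.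

The overall shape of the path is the remaining matter. The blind forecast that the path would run in one stage does not hold: the path runs in two stages through a single transition state, with no minimum between them.

The next atoms to look at are H3 and C5. At 100% of the stretch of the path in which the bonds change the electronic energy at B3LYP-D3(BJ)/def2-SVP in the gas phase is 33.0 kcal/mol below the complex of the two partners, with C6-B3 at 1.58 Å (bond order 0.98), C5-H3 at 1.11 Å (0.91), B3-H3 at 2.17 Å (0.03). The point at 100% of that stretch is not the path's end: its energy stands 18.0 kcal/mol above the minimum at the product end of the path. The step has a reaction energy of -51.0 kcal/mol in electronic energy between the minima at the two ends of the path at B3LYP-D3(BJ)/def2-SVP in the gas phase.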